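In `CC[N:2]=[N+:1]=[N-:5].Clc1ccc([C:6]#[CH:9])cc1>>CC[n:2]1[n:1][n:5][c:6](-c2ccc(Cl)cc2)[cH:9]1`, an ethyl group sits on N2, one end of the azide chain. N1 is the central nitrogen and bears the formal positive charge, while N5, the other end, bears the formal negative charge and no substituent. On the alkyne, C6 carries a benzene ring with chlorine para to the triple bond, and C9, the terminal carbon, carries hydrogen. Two bonds must form, N2-C9 and N5-C6: the ethyl-bearing nitrogen joins the hydrogen-bearing carbon, and the unsubstituted nitrogen joins the ring-bearing carbon. The step drawn here, read from left to right, is a 1,3-dipolar cycloaddition of an azide to an alkyne. At the saddle point, N2, N1, N5, C6 and C9 form a ring of five atoms.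

The saddle point and the minima on both sides were optimised at B3LYP-D3(BJ)/def2-SVP in the gas phase. Every other level in this discussion is a single point on those geometries. How high is the saddle point above the separated molecules at each of these levels? How much energy lies between the two sides of the reaction? And how far does each barrier differ from the one at the geometry's own level?

For the energies that come now, unless something else is named, barriers are counted from the separated molecules and given in electronic energy, in the gas phase, at B3LYP-D3(BJ)/def2-SVP. The geometry's own level assigns the step a barrier of 14.5 kcal/mol at B3LYP-D3(BJ)/def2-SVP in the gas phase, in electronic energy, above the separated molecules. The series of single points opens with a barrier of 19.3 kcal/mol at B3LYP/6-31G(d)//B3LYP-D3(BJ)/def2-SVP in the gas phase, in electronic energy, above the separated molecules. Taking the method of the geometry's own level with another basis set, the calculation arrives at a barrier of 18.3 kcal/mol at B3LYP-D3(BJ)/def2-TZVP//B3LYP-D3(BJ)/def2-SVP in the gas phase, in electronic energy, above the separated molecules. A different method, with a basis set of its own, yields a barrier of 19.8 kcal/mol at M06-2X/6-311+G(d,p)//B3LYP-D3(BJ)/def2-SVP in the gas phase, in electronic energy, above the separated molecules. The remaining method enters with two basis sets. One of them gives a barrier of 18.1 kcal/mol at ωB97X-D/def2-SVP//B3LYP-D3(BJ)/def2-SVP in the gas phase, in electronic energy, above the separated molecules. The other gives a barrier of 22.1 kcal/mol at ωB97X-D/def2-TZVP//B3LYP-D3(BJ)/def2-SVP in the gas phase, in electronic energy, above the separated molecules.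

Now the two ends of the path. The geometry's own level assigns a -76.2 kcal/mol reaction energy at B3LYP-D3(BJ)/def2-SVP in the gas phase, in electronic energy, between the separate, relaxed molecules of the two sides. Taken in the same sequence, the single points open with a -71.4 kcal/mol reaction energy at B3LYP/6-31G(d)//B3LYP-D3(BJ)/def2-SVP in the gas phase, in electronic energy, between the separate, relaxed molecules of the two sides. Next comes a -67.8 kcal/mol reaction energy at B3LYP-D3(BJ)/def2-TZVP//B3LYP-D3(BJ)/def2-SVP in the gas phase, in electronic energy, between the separate, relaxed molecules of the two sides. The third entry is a -75.4 kcal/mol reaction energy at M06-2X/6-311+G(d,p)//B3LYP-D3(BJ)/def2-SVP in the gas phase, in electronic energy, between the separate, relaxed molecules of the two sides. The remaining method, with its two basis sets, has a -83.4 kcal/mol reaction energy at ωB97X-D/def2-SVP//B3LYP-D3(BJ)/def2-SVP in the gas phase, in electronic energy, between the separate, relaxed molecules of the two sides, and then a -75.2 kcal/mol reaction energy at ωB97X-D/def2-TZVP//B3LYP-D3(BJ)/def2-SVP in the gas phase, in electronic energy, between the separate, relaxed molecules of the two sides.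

That leaves the size of each shift in the barrier, in the same sequence of levels. For the opening single point, with B3LYP-D3(BJ)/def2-SVP as the reference, B3LYP/6-31G(d)//B3LYP-D3(BJ)/def2-SVP gives a barrier, counted from the separated molecules, that is 4.8 kcal/mol higher, in electronic energy in the gas phase. For the second, with B3LYP-D3(BJ)/def2-SVP as the reference, B3LYP-D3(BJ)/def2-TZVP//B3LYP-D3(BJ)/def2-SVP gives a barrier, counted from the separated molecules, that is 3.8 kcal/mol higher, in electronic energy in the gas phase. For the third, with B3LYP-D3(BJ)/def2-SVP as the reference, M06-2X/6-311+G(d,p)//B3LYP-D3(BJ)/def2-SVP gives a barrier, counted from the separated molecules, that is 5.3 kcal/mol higher, in electronic energy in the gas phase. For the remaining method, with B3LYP-D3(BJ)/def2-SVP as the reference, ωB97X-D/def2-SVP//B3LYP-D3(BJ)/def2-SVP gives a barrier, counted from the separated molecules, that is 3.6 kcal/mol higher, in electronic energy in the gas phase. Its other basis set completes the series: with B3LYP-D3(BJ)/def2-SVP as the reference, ωB97X-D/def2-TZVP//B3LYP-D3(BJ)/def2-SVP gives a barrier, counted from the separated molecules, that is 7.6 kcal/mol higher, in electronic energy in the gas phase.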